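`C[C:8](C)=[S+:7][O-:6].CC(=O)[C:3]#[CH:2]`

The forecaster pictured O6, S7 and C8 as a three-atom unit with its negative end on oxygen. It pictured the triple bond between C2 and C3 as the piece that unit would add across. I name the step and the molecules before I go on.

As drawn, from left to right, this step is a 1,3-dipolar cycloaddition of a sulfine (a thiocarbonyl oxide) to an alkyne.

Partner A is `C[C:8](C)=[S+:7][O-:6]`, which bears O6, S7 and C8, and partner B is `[CH:2]#[C:3]C(C)=O`, which bears C2 and C3.

I read the drawings atom by atom. C8 carries two methyl groups and a double bond to S7. S7 carries O6. Formally, S7 is positive and O6 is negative. C2 is the terminal alkyne carbon, with its hydrogen. C3 carries the acetyl group. Two bonds form: C8-C2 and O6-C3. C8-S7 drops to a single bond. C2-C3 drops from a triple bond to a double bond. The product is a ring of five atoms: O6, S7, C8, C2 and C3. That much is certain from the structures alone.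

Now the forecaster's reasoning, one step at a time. The forecaster reasoned that the acetyl group would polarize the triple bond and leave C2 electron-poor. C8 should be the nucleophilic end of the three-atom unit. That pairing should put C8-C2 in the lead. The forecaster argued that O6-C3 would lag because oxygen would be the harder and less polarizable end. At the transition state C8-C2 should be noticeably shorter than O6-C3. Two lengths were guessed on that picture.

Next came the height. The forecaster judged that an alkyne would be a stiffer reaction partner than an alkene and that a sulfine would be only a moderately good dipole. It reasoned that the ketone and the charge matching would offset that. It guessed a figure for the barrier from there.

Last came the position of the transition state. The forecaster reasoned that two sigma bonds would replace two pi bonds and that this would pull the transition state before the midpoint. It also thought that the leading bond would be fairly advanced. It concluded that the transition state would be central.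

I leave the forecast there and go to the calculation. Geometry comes first. I start with the carbon-carbon contact. The optimised saddle point has C8-C2 measuring 2.07 Å at the transition state. The forecast of 2.18 Å for C8-C2 was 0.11 Å too long, which counts as a hit. I move to the oxygen end of the ring. In the same structure I find O6-C3 measuring 2.37 Å. The forecast of 2.50 Å for O6-C3 was 0.13 Å too long, which counts as a hit. I also want the finished ring as a reference. There the calculation has C8-C2 measuring 1.51 Å at the product end of the path and O6-C3 measuring 1.36 Å.

Now the height of the climb. Barriers are counted from the complex of the two partners; unless something else is named they are given in electronic energy, in the gas phase, at ωB97X-D/def2-TZVP//B3LYP-D3(BJ)/def2-SVP. For this step the calculation gives a barrier in electronic energy above the complex of the two partners at ωB97X-D/def2-TZVP//B3LYP-D3(BJ)/def2-SVP in the gas phase that comes to 28.1 kcal/mol. The blind forecast of 18.0 kcal/mol for the barrier in electronic energy above the complex of the two partners at ωB97X-D/def2-TZVP//B3LYP-D3(BJ)/def2-SVP in the gas phase was 10.1 kcal/mol too low. I need the balance of the whole step as well. Here I have a -43.6 kcal/mol reaction energy in electronic energy between the minima at the two ends of the path at ωB97X-D/def2-TZVP//B3LYP-D3(BJ)/def2-SVP in the gas phase.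

What remains is the look of the saddle point. How many stages are there? The path runs in one stage. How far have the bonds come? I need a measure for that. By bond order is meant the Wiberg bond order in the IAO basis, by charge the IAO charge, at B3LYP-D3(BJ)/def2-SVP. The new bonds show C8-C2 with a bond order of 0.42 at the transition state and O6-C3 with a bond order of 0.21. For the remaining bonds on my list I read C8-S7 with a bond order of 1.24, C2-C3 with a bond order of 2.43 and S7-O6 with a bond order of 1.19.

Then the charges. At the oxygen end I set O6 with a charge of -0.82 e at the reactant end of the path beside O6 with a charge of -0.72 e at the transition state. At the carbon end I set C8 with a charge of -0.16 e at the reactant end of the path beside C8 with a charge of -0.08 e at the transition state. Between the two molecules, partner A has given up 0.04 e of charge at the transition state, and partner B has taken up 0.04 e of charge at the transition state.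

I finish with progress. C8-C2 stands at 41% of its change in bond order at the transition state, and O6-C3 stands at 20% of its change in bond order. The two forming bonds have made 31% of their change in bond order on average. The calculation adds a synchronicity of 0.65 at the transition state. The blind forecast that the transition state would be central does not hold: the transition state is early.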